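What sits on and next to the reacting atoms of `COC(=O)[C:4]1=[C:5](C(OC)OC)[CH2:2][N:7]=[N:1][CH2:8]1>>COC(=O)[C:4]([C:5](C(OC)OC)=[CH2:2])=[CH2:8].[N:7]#[N:1]`? The two carbons bonded to nitrogen, C2 and C8, are methylene groups, each with two hydrogens and no substituent. C5 stands next to C2 and bears a dimethoxymethyl group, a carbon with one hydrogen and two methoxy groups. C4 stands next to C8 and bears a methyl ester group.

The step drawn here, read from left to right, is a retro-Diels-Alder loss of dinitrogen from a 3,6-dihydropyridazine to a diene.

How is the reactant built? Its ring has six atoms, in the order C4, C5, C2, N7, N1, C8. Two of its bonds are drawn double: C5-C4, between the two substituted carbons, and N1-N7, between the two nitrogens. The molecule carries no formal charge.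

What do the two products contain? One is an open chain of four carbons, C2, C5, C4 and C8, with a methylene group at each end. The other is dinitrogen, made of N7 and N1.

Which bonds change between these structures? Two bonds break, C2-N7 and C8-N1, and the two nitrogens leave the carbon skeleton as one molecule. C2-C5 rises to a double bond, and C4-C8 rises to a double bond. C5-C4 drops to a single bond. N1-N7 is drawn as a triple bond on the product side.

The geometries are those optimised in the gas phase, and a solvent model enters by single-point energies on them; every barrier here is an electronic energy at B3LYP-D3(BJ)/def2-SVP; every barrier is taken from the reactant at its lowest located minimum.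

The barrier of this step is 12.0 kcal/mol in a conductor-like polarizable continuum model of acetonitrile, 12.5 kcal/mol in the SMD (solvation model based on density) continuum model of acetonitrile: a change of +0.5 kcal/mol.

Across the 345 steps counted in this class, the shift of the barrier has +0.7 kcal/mol as its median and +0.5 kcal/mol to +0.9 kcal/mol as the span of eight in ten; this step belongs to those counted and lies at the lower edge of that span.

Where a further step of this class comes in, the class's rule gives that step's barrier in the SMD model of acetonitrile as the one in the conductor-like model of acetonitrile plus 0.7 kcal/mol, the margin being 0.2 kcal/mol (so far does the span reach from its median); such a margin leaves each model's own error aside.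

With this step's own numbers the rule reads 12.0 kcal/mol plus 0.7 kcal/mol, or 12.7 kcal/mol; in the SMD model of acetonitrile the calculation finds 12.5 kcal/mol; the gap, 0.2 kcal/mol, lies inside the margin; had nothing been added, 0.5 kcal/mol would lie between the two.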